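As drawn, the reaction `COC(OC)/[C:5]([CH-:4][N+:1]#[C:9]C)=[N:8]\C>>COC(OC)[c:5]1[cH:4][n:1][c:9](C)[n:8]1C` places a methyl group on C9, a methyl group on N8 and a dimethoxymethyl group on C5, whose carbon bears two methoxy groups and one hydrogen. As drawn, from left to right, this step is a ring closure of a C-imidoyl nitrile ylide to an imidazole. The reactant is an open chain, and its reacting atoms run in the order C9, N1, C4, C5, N8. C9 is joined to N1 by a triple bond, N1 to C4 by a single bond, C4 to C5 by a single bond, and C5 to N8 by a double bond. N1 bears a formal positive charge. C4, which bears one hydrogen, has a formal negative charge. The two ends of the chain, C9 and N8, are unbonded in the reactant: the neighbours of C9 are its methyl group and N1, and those of N8 are its methyl group and C5. The dimethoxymethyl group stands outside the chain, and none of its bonds changes. Reactant and product are isomers, with the same atoms on both sides of the arrow. One new bond appears: C9-N8 forms, so the chain closes on itself. Three bonds of the chain change as well: C4-C5 rises to a double bond, C5-N8 drops to a single bond, and C9-N1 changes from a triple to a double bond. The product is a neutral five-membered imidazole ring with both formal charges gone, in which C9 bears its methyl group between N1 and N8.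
Counted from the reactant at its lowest located minimum: electronic energies, gas phase, geometries from B3LYP-D3(BJ)/def2-SVP throughout. This step's barrier is 2.3 kcal/mol at B3LYP/def2-SVP and 1.4 kcal/mol at B3LYP-D3(BJ)/def2-SVP: it moves by -0.9 kcal/mol. For that change the class's median is -0.9 kcal/mol over 42 steps computed alike; eight of ten lie between -1.2 kcal/mol and 0.0 kcal/mol; this step lies inside that span. In eight of ten or more of these steps the class's median, added to the barrier at B3LYP/def2-SVP, gave the barrier at B3LYP-D3(BJ)/def2-SVP to within 0.9 kcal/mol: on a next step of the class computed alike allow for that much. For this step too the sum came within the allowance: 1.4 kcal/mol, 0.0 kcal/mol from its barrier at B3LYP-D3(BJ)/def2-SVP; taken as it is, the barrier at B3LYP/def2-SVP misses that at B3LYP-D3(BJ)/def2-SVP by 0.9 kcal/mol; this step is itself among the 42 steps counted.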